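Drawn with its reacting atoms labelled, the step is `C1C[C:4](=[O+:8][O-:5])C1.N#CCC1([SH:2])CC1>>N#CCC1([S:2][C:4]2([O:8][OH:5])CCC2)CC1`. As drawn, from left to right, this step is an addition of the S-H bond of a single thiol molecule across a carbonyl oxide, computed in the gas phase.

On the left stand two molecules. The carbonyl oxide `[O-:5][O+:8]=[C:4]1CCC1` is built on a cyclobutane ring, a carbocycle of four atoms. Its oxide unit stands on a ring carbon: C4 carries a double bond to O8, which bears a formal positive charge, and O8 is bonded to the terminal oxygen O5, which bears a formal negative charge. The thiol `N#CCC1([SH:2])CC1` contains a cyclopropane ring, a carbocycle of three atoms. Its sulfur S2 stands on the ring carbon that also bears a cyanomethyl group, and this carbon has no hydrogen of its own. S2 carries H2.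

On the right stands one molecule, `N#CCC1([S:2][C:4]2([O:8][OH:5])CCC2)CC1`. Two bonds are new in it: C4-S2 joins the two carbon skeletons, and O5-H2 places the former thiol hydrogen on the terminal oxygen. S2-H2 breaks. C4-O8 drops to a single bond, and the formal charges on O8 and O5 are gone. The oxygen pair O8 and O5 ends in a hydroperoxy group on C4, and S2 has become a sulfide sulfur that links the two rings.

The level is B3LYP-D3(BJ)/def2-SVP in the gas phase, for geometries and harmonic frequencies too; in this class two molecules become one; the two reaction energies told here are taken between the separate, relaxed molecules of the two sides, as the product side's energy less the reactant side's; each species counts as an ideal gas at 1 atm, 298.15 K; what is called the entropy term is minus the temperature times the change of entropy: plus where entropy is lost, minus where it is gained. This step's reaction energy is -48.7 kcal/mol in electronic energy and -29.5 kcal/mol in free energy: a correction of +19.2 kcal/mol. +15.2 kcal/mol is the entropy term by itself: two freely moving molecules have become one, which trades translation and rotation for vibration; the rest of the correction, +4.0 kcal/mol, is zero-point energy and thermal enthalpy. Across all classes, over 30,148 computed steps in which two molecules become one (none larger than 28 non-hydrogen atoms), the correction has a median of +18.1 kcal/mol, and four in five lie between +16.0 kcal/mol and +19.8 kcal/mol; so the rule by the count of molecules reads, for a step of no known class: its electronic reaction energy plus 18.1 kcal/mol, with 2.1 kcal/mol as the margin. The margin is too narrow for some kinds of joining, though, whose correction is only about 15 kcal/mol. Narrowed to this class (92 counted steps) the median correction is +17.8 kcal/mol and four in five fall between +17.0 kcal/mol and +19.1 kcal/mol; the step told here stands over that range. The class's rule gives a further step's reaction energy in free energy as its electronic reaction energy plus 17.8 kcal/mol, and its margin is 1.3 kcal/mol, and at least four in five of the counted corrections lie that near the median; it is the correction's spread that the margin measures: how accurate the reaction energy is at this level is another matter. Worked on this step, the rule by the count of molecules gives -30.6 kcal/mol; the calculation has -29.5 kcal/mol; the two lie 1.1 kcal/mol apart, inside the count's margin of 2.1 kcal/mol. With the class's median instead, -48.7 kcal/mol plus 17.8 kcal/mol makes -30.9 kcal/mol, 1.4 kcal/mol away from the computed -29.5 kcal/mol, outside the class's margin of 1.3 kcal/mol; on this step the rule by the count of molecules is the closer of the two.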